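What happens to a reaction, in its barrier and at its transition state, when you swap one group on the alkene and touch nothing else? Start with the structures. Here is the methyl member: `C/[N:7]=[N+:6](\C)[N-:2]C(=O)C(F)(F)F.C[CH:3]=[CH2:4]>>C[N:7]1[N:6](C)[N:2](C(=O)C(F)(F)F)[C@@H:3](C)[CH2:4]1`. And here is the cyanomethyl member: `C/[N:7]=[N+:6](\C)[N-:2]C(=O)C(F)(F)F.N#CC[CH:3]=[CH2:4]>>C[N:7]1[N:6](C)[N:2](C(=O)C(F)(F)F)[C@@H:3](CC#N)[CH2:4]1`.

Both members use the same molecule, `C/[N:7]=[N+:6](\C)[N-:2]C(=O)C(F)(F)F`, with its chain of N7, N6 and N2. Two new bonds form, N7-C4 and N2-C3, and a ring of five atoms closes: N7, N6, N2, C3, C4. N7-N6 drops to a single bond, and C4-C3 drops to a single bond.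

Now, where is the change? It is on C3. One member has a methyl group there; the other has a cyanomethyl group, with the cyano group on the carbon attached to C3. And C3 is itself an atom that gains a bond, the one to N2. C4, at the other end of the alkene, carries no group at all.

So what do you want to know? Does the barrier move, and which way? Does the bond at C3 respond, or the one at C4, or neither?

Take the barrier. To compare heights you need a convention: energies are given in electronic energy at ωB97M-V/def2-TZVP//B3LYP-D3(BJ)/def2-SVP in the gas phase, unless something else is named, and a barrier is counted from the separated molecules. In the calculation, from the methyl member to the cyanomethyl member the barrier in electronic energy above the separated molecules at ωB97M-V/def2-TZVP//B3LYP-D3(BJ)/def2-SVP in the gas phase goes down by 2.8 kcal/mol, from 12.1 kcal/mol to 9.3 kcal/mol.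

Now go to the transition states. In each member the reacting atoms form a ring of five atoms, and the arrangement is endo. Your eye goes to N2-C3, the bond on the carbon that bears the group. Then you look at N7-C4. How far has each come? What charge sits on each of the four atoms that bond? How evenly do the two new bonds grow? One convention for these questions: by bond order is meant the Wiberg bond order in the IAO basis, by charge the IAO charge, at B3LYP-D3(BJ)/def2-SVP. Side by side, The two members are about the same in the mean share of their change in bond order that the two forming bonds have made, the charge on N7, the charge on N2, the charge on C4, the charge on C3 and the synchronicity, all at the transition state.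

Where does the step end? Each member arrives at its ring, and for the two products, the reaction energy in electronic energy between the separate, relaxed molecules of the two sides at ωB97M-V/def2-TZVP//B3LYP-D3(BJ)/def2-SVP in the gas phase for the cyanomethyl member, -47.1 kcal/mol, is higher than that for the methyl member, -50.6 kcal/mol.

Does the effect hang on the method? Set this beside the barriers you already have: the barrier in electronic energy above the separated molecules at B3LYP-D3(BJ)/def2-SVP in the gas phase for the cyanomethyl member, 1.3 kcal/mol, is lower than that for the methyl member, 5.0 kcal/mol.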